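`COC(=O)[N-:2]/[N+:1](C)=[N:9]/C.CC(=O)O[CH:8]=[CH2:4]>>COC(=O)[N:2]1[N:1](C)[N:9](C)[CH2:4][C@@H:8]1OC(C)=O`

`COC(=O)[N-:2]/[N+:1](C)=[N:9]/C.COC(=O)[CH:8]=[CH2:4]>>COC(=O)[N:2]1[N:1](C)[N:9](C)[CH2:4][C@@H:8]1C(=O)OC`

The two reactions drawn here belong to one class: read from left to right, each is a 1,3-dipolar cycloaddition of an azimine to an alkene.

One change separates the two drawings, the group on C8 of the alkene: acetoxy in the acetoxy member, methoxycarbonyl in the methoxycarbonyl member. Note to self: the alkene is vinyl acetate in the acetoxy member, with an oxygen attached to C8. It is methyl acrylate in the methoxycarbonyl member, with a carbonyl carbon attached to C8. Either way, the varied group sits directly on a reacting atom. C4 is the unsubstituted methylene end of the alkene.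

The azimine is identical in both members, a chain of three nitrogens. N2 carries the formal negative charge and an ester group of its own, a methoxycarbonyl group that stays put and has nothing to do with the member's name. N1, the middle atom, carries a methyl group and the formal positive charge, and it is double-bonded to N9, which has a methyl group too.

In both reactions, N9-C4 forms and N2-C8 forms in the same step. N9-N1 drops to a single bond, and C4-C8 drops to a single bond. No bond breaks.

Each product is a neutral, saturated five-membered ring of three nitrogens and two carbons. The varied group stays on C8, now bonded to N2, and C4 is a ring methylene bonded to N9.

No structure is optimised anew for the other kind of energy: geometries and harmonic frequencies are those of B3LYP-D3(BJ)/def2-SVP; all barriers here come from one level, B3LYP-D3(BJ)/def2-SVP, in the gas phase; either member's barrier starts from the separated molecules; gaps of 1.0 kcal/mol or less are left uncalled; for the free energies every molecule counts as an ideal gas at 1 atm and 298.15 K; at the saddle point the two molecules move as one: of two molecules' translation and rotation only one molecule's is left, and the free energy counts that loss where the electronic energy does not. Each member's transition state is the exo one; the endo paths are not compared here.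

In electronic energy one finds a barrier of 3.9 kcal/mol for the acetoxy member and of 3.1 kcal/mol for the methoxycarbonyl member; at 0.8 kcal/mol apart the two are too close to call.

In free energy the barrier is 19.2 kcal/mol for the acetoxy member and 17.8 kcal/mol for the methoxycarbonyl member: the two lie 1.4 kcal/mol apart, and the methoxycarbonyl member has the lower barrier.

Between electronic energy and free energy the two barriers move by +15.3 kcal/mol (the acetoxy member) and +14.7 kcal/mol (the methoxycarbonyl member); the gap, the methoxycarbonyl member's barrier less the acetoxy member's, goes from -0.8 kcal/mol to -1.4 kcal/mol: a move of 0.6 kcal/mol.

Among 189 counted pairs that 162 reactions of the class form, the same change of the kind of energy moves a barrier by 15.6 kcal/mol in the median and a pair's gap by 0.5 kcal/mol, sizes without sign; eight of ten gaps move by 1.0 kcal/mol or less; where the gap is called in electronic energy, in 117 pairs, the order holds in free energy in 98, turns in none and is too close to call in 19; the count takes in this pair too.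

Turning to a further pair of the class, carry the gap over from electronic energy to free energy unchanged and allow 1.0 kcal/mol, which covers eight cases of ten; the barriers themselves move at least twice as far: 15.6 kcal/mol in the median against 0.5 kcal/mol; none of these numbers says how accurate the harmonic treatment is.

With 0.6 kcal/mol, the move of this pair's gap lies within the allowance of 1.0 kcal/mol; too close to call in electronic energy, the pair's order is called in free energy: the methoxycarbonyl member has the lower barrier.

How often such an estimate holds was counted on some computed cases of the class; for further cases it may hold less often.

Outside that comparison, on the same geometries, the more reliable ωB97M-V/def2-TZVP gives electronic barriers of 11.3 kcal/mol for the acetoxy member and 10.7 kcal/mol for the methoxycarbonyl member.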